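The question: which bonds change, in what sequence and at what energy cost, in the step `CC(=O)N1[CH2:6][CH:4]=[C:7](c2cccc(Cl)c2)[CH2:8]1>>CC(=O)n1[cH:6][cH:4][c:7](-c2cccc(Cl)c2)[cH:8]1.[H][H]`?

The acetyl group sits on the ring nitrogen, and that nitrogen is bonded to C6 and C8. C6 carries H6 and C8 carries H8. C4 is bonded to C6, C7 is bonded to C8, and C4 and C7 share the drawn double bond of the five-membered ring. The chlorophenyl group sits on C7. As drawn, H6-H8 forms, while H6-C6 and C8-H8 break. C6-C4 and C7-C8 rise to double bonds in the drawn product ring, and C4-C7 drops to a single bond. As drawn, from left to right, this step is a loss of dihydrogen from a five-membered ring (a 1,4-elimination across the ring).

The forecaster reasoned that H6-C6 and C8-H8 would have to be largely broken before the new H6-H8 bond paid back. The forecaster judged that the barrier would lie near the value usual for related steps. The forecaster reasoned that the chlorophenyl group on C7 would stabilise partial charge or radical character at C8, so C8-H8 should change before H6-C6; that premise is probably mistaken, as the group can delocalise a charge or radical at C6 but not one at C8. The forecaster argued that a stepwise route would cost far more, so the path should run in one stage. The forecaster judged bond breaking and making to be balanced, so the transition state should be central.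

Throughout this answer, unless something else is named, an energy here is an electronic energy at B3LYP-D3(BJ)/def2-SVP in the gas phase and a barrier is counted from the minimum at the reactant end of the path. By bond order is meant the Wiberg bond order in the IAO basis, by charge the IAO charge.

Three bonds carry the path: H6-H8, H6-C6 and C8-H8. 1% of the way along the stretch of the path in which the bonds change, the electronic energy at B3LYP-D3(BJ)/def2-SVP in the gas phase lies 28.7 kcal/mol above the minimum at the reactant end of the path; H6-H8 measures 1.68 Å (bond order 0.04), H6-C6 measures 1.18 Å (0.86), C8-H8 measures 1.17 Å (0.87).

Where does the transition state lie? The transition state comes at 36% of the stretch of the path in which the bonds change.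

How high is that saddle point? The calculation gives a 60.7 kcal/mol barrier above the minimum at the reactant end of the path, in electronic energy at ωB97M-V/def2-TZVP//B3LYP-D3(BJ)/def2-SVP in the gas phase. The path itself has a 58.0 kcal/mol barrier above the minimum at the reactant end of the path, in electronic energy at B3LYP-D3(BJ)/def2-SVP in the gas phase. The blind forecast of 43.0 kcal/mol for the barrier in electronic energy above the minimum at the reactant end of the path at B3LYP-D3(BJ)/def2-SVP in the gas phase came out 15.0 kcal/mol too low.

As for its place, the blind forecast that the transition state would be central holds: at the transition state the three forming and breaking bonds stand, on average, at 46% of their change in bond order; under 40% counts as early and over 60% as late, so it is central; the per cent of the stretch measures something else, the place on the way.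

Do H6-C6 and C8-H8 change one after the other? The blind forecast that C8-H8 would change before H6-C6 along the path does not hold: along the path H6-C6 and C8-H8 change together. At the transition state, H6-C6 and C8-H8 are about equally far along. With H6-H8 as the reference bond, along the path H6-C6 and H6-H8 change together, and along the path C8-H8 and H6-H8 change together.

Regarding the shape of the profile, the blind forecast that the path would run in one stage holds: the path runs in one stage.

Further along, the atoms to look at are again H6, H8, C6 and C8. 51% of the way along the stretch of the path in which the bonds change, the electronic energy at B3LYP-D3(BJ)/def2-SVP in the gas phase lies 53.5 kcal/mol above the minimum at the reactant end of the path; H6-H8 measures 0.89 Å (bond order 0.66), H6-C6 measures 1.68 Å (0.25), C8-H8 measures 1.65 Å (0.26).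

At 51% of that stretch the path is not yet at its end: the energy there lies 38.7 kcal/mol above the minimum at the product end of the path. The step has a reaction energy that comes to 14.8 kcal/mol between the minima at the two ends of the path, in electronic energy at B3LYP-D3(BJ)/def2-SVP in the gas phase.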